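`C=CC[N+:4](=[CH2:1])[O-:3].CCO[C:9]#[CH:6]`

Let us take this one from the bonds, class. C1-C9 forms and O3-C6 forms. Those are the two new bonds, and nothing is marked as breaking. The partners are `C=CC[N+](=C)[O-]` and `C#COCC`, and with the labels in place the whole step is `C=CC[N+:4](=[CH2:1])[O-:3].CCO[C:9]#[CH:6]>>C=CC[N:4]1[CH2:1][C:9](OCC)=[CH:6][O:3]1`.

Now read the atoms with me. Where does C1 sit? It is the methylene carbon doubly bonded to N4, and N4 also carries the allyl group and O3. The drawing puts a positive formal charge on N4 and a negative one on O3. In the second molecule C9 is the alkyne carbon that bears the ethoxy group, and C6 is the alkyne carbon that bears hydrogen. Follow the arrows of the drawing: C1-N4 drops to a single bond. The triple bond C9-C6 is drawn as a double bond in `C=CC[N:4]1[CH2:1][C:9](OCC)=[CH:6][O:3]1`. The formal charges are gone in the product, and the molecule as drawn holds a ring of five members. At the saddle point the reacting atoms form a ring of five atoms too: C1, N4, O3, C6 and C9.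

Which geometries do we use? The saddle point and the minima on both sides were optimised at B3LYP-D3(BJ)/def2-SVP in the gas phase, and every other level is a single point on those structures.

Here is what is open. How high is the barrier at the level of the geometries? What do the other levels give on the same structures? By how much does each differ from the geometry's own level?

You need a convention for the energies: unless something else is named, an energy here is an electronic energy at B3LYP-D3(BJ)/def2-SVP in the gas phase, and a barrier is counted from the separated molecules.

Now the heights, one level after another. Keeping the structures of the saddle point and of the minima on both sides as B3LYP-D3(BJ)/def2-SVP gave them, the barrier in electronic energy above the separated molecules in the gas phase is 8.4 kcal/mol at B3LYP-D3(BJ)/def2-SVP, 13.2 kcal/mol at B3LYP/6-31G(d), 7.3 kcal/mol at B3LYP-D3(BJ)/6-31G(d), 12.7 kcal/mol at B3LYP-D3(BJ)/def2-TZVP, 10.8 kcal/mol at PBE0-D3(BJ)/def2-TZVP and 15.1 kcal/mol at ωB97X-D/def2-TZVP.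

And the reaction energies? At the level of the geometries you find a -54.2 kcal/mol reaction energy in electronic energy between the separate, relaxed molecules of the two sides at B3LYP-D3(BJ)/def2-SVP in the gas phase. Next stands a -51.7 kcal/mol reaction energy in electronic energy between the separate, relaxed molecules of the two sides at B3LYP/6-31G(d)//B3LYP-D3(BJ)/def2-SVP in the gas phase. With the dispersion term in the name comes a -56.9 kcal/mol reaction energy in electronic energy between the separate, relaxed molecules of the two sides at B3LYP-D3(BJ)/6-31G(d)//B3LYP-D3(BJ)/def2-SVP in the gas phase. Then you have a -47.2 kcal/mol reaction energy in electronic energy between the separate, relaxed molecules of the two sides at B3LYP-D3(BJ)/def2-TZVP//B3LYP-D3(BJ)/def2-SVP in the gas phase. After it comes a -56.5 kcal/mol reaction energy in electronic energy between the separate, relaxed molecules of the two sides at PBE0-D3(BJ)/def2-TZVP//B3LYP-D3(BJ)/def2-SVP in the gas phase. The remaining entry is a -53.1 kcal/mol reaction energy in electronic energy between the separate, relaxed molecules of the two sides at ωB97X-D/def2-TZVP//B3LYP-D3(BJ)/def2-SVP in the gas phase.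

That leaves the shifts of the barrier, in the same order of levels. Set against B3LYP-D3(BJ)/def2-SVP, B3LYP/6-31G(d)//B3LYP-D3(BJ)/def2-SVP raises the barrier, counted from the separated molecules, by 4.8 kcal/mol, both in electronic energy in the gas phase. Set against B3LYP-D3(BJ)/def2-SVP, B3LYP-D3(BJ)/6-31G(d)//B3LYP-D3(BJ)/def2-SVP lowers the barrier, counted from the separated molecules, by 1.1 kcal/mol, both in electronic energy in the gas phase. Set against B3LYP-D3(BJ)/def2-SVP, B3LYP-D3(BJ)/def2-TZVP//B3LYP-D3(BJ)/def2-SVP raises the barrier, counted from the separated molecules, by 4.3 kcal/mol, both in electronic energy in the gas phase. Set against B3LYP-D3(BJ)/def2-SVP, PBE0-D3(BJ)/def2-TZVP//B3LYP-D3(BJ)/def2-SVP raises the barrier, counted from the separated molecules, by 2.4 kcal/mol, both in electronic energy in the gas phase. Set against B3LYP-D3(BJ)/def2-SVP, ωB97X-D/def2-TZVP//B3LYP-D3(BJ)/def2-SVP raises the barrier, counted from the separated molecules, by 6.7 kcal/mol, both in electronic energy in the gas phase.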